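Notes on `N[CH:9]=[O:5].C=[C:8](N)[NH2:4]>>C=[C:8](N)[O:5][CH:9](N)[NH2:4]`. Start with what sits where. In `N[CH:9]=[O:5]` the carbonyl carbon C9 carries one hydrogen, an amino group and the double bond to O5. In `C=[C:8](N)[NH2:4]` C8 is one end of a carbon-carbon double bond with a methylene at the other end, and it bears two amino groups; one of them is N4, the other stays where it is.

Now compare with the product `C=[C:8](N)[O:5][CH:9](N)[NH2:4]`. C8 keeps its methylene partner and one amino group but is now attached to O5. N4 has moved over to C9, which ends up with two amino groups, a hydrogen and O5. Reading the changes off the drawings: C9-N4 forms, C8-O5 forms, C8-N4 breaks, and C9-O5 drops to a single bond. So two bonds form and one breaks in the same step. At the saddle point the reacting atoms C9, O5, C8 and N4 make up a ring of four atoms.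

Convention for the energies: the level is B3LYP-D3(BJ)/def2-SVP in the gas phase and the energies are given in electronic energy, unless something else is named; a barrier is counted from the separated molecules.

Questions to keep open. How high is the climb to this four-atom ring at the level where the geometry was found? What do the other two levels give as single points on those optimised structures? By how much does each differ from the geometry's own level?

For the barriers, with the saddle point and the minima on both sides kept as optimised at B3LYP-D3(BJ)/def2-SVP, the barrier in electronic energy above the separated molecules in the gas phase comes to 61.1 kcal/mol at B3LYP-D3(BJ)/def2-SVP, 61.3 kcal/mol at M06-2X/def2-TZVP and 60.3 kcal/mol at ωB97M-V/def2-TZVP.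

Then the shifts, same order of levels. For the M06-2X single points, in electronic energy in the gas phase, the change from B3LYP-D3(BJ)/def2-SVP to M06-2X/def2-TZVP//B3LYP-D3(BJ)/def2-SVP moves the barrier, counted from the separated molecules, by 0.2 kcal/mol, which counts as about the same. For the remaining level, in electronic energy in the gas phase, the change from B3LYP-D3(BJ)/def2-SVP to ωB97M-V/def2-TZVP//B3LYP-D3(BJ)/def2-SVP moves the barrier, counted from the separated molecules, by 0.8 kcal/mol, which counts as about the same.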